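We begin at the board with what the forecaster can see: the two structures and the bonds that change. The numbers of the calculation stay out of its sight.

Here is the step as drawn, with labels on the reacting atoms: `C/[N:9]=[C:2](\C(F)(F)F)[O:6][c:8]1ccc(-c2ccco2)cc1>>C[N:9]([C:2](C(F)(F)F)=[O:6])[c:8]1ccc(-c2ccco2)cc1`. The step drawn here, read from left to right, is a Chapman rearrangement.

Let us read the left side slowly. C2 carries the trifluoromethyl group, a double bond to N9 and a single bond to O6. N9 bears a methyl group. O6 leads on to C8, a carbon of the benzene ring, and that ring has a furyl group para to C8. On the right side, C8 stands on N9 and C2 has a double bond to O6. So C8-N9 forms and C8-O6 breaks. O6-C2 rises to a double bond and C2-N9 drops to a single bond.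

From these structures alone, what would one expect? The forecaster pictured a cyclic arrangement of N9, C2, O6 and C8 with C8 partly bonded to both heteroatoms. It reasoned that the ring would be disturbed at C8 during the transfer. It reasoned that N9 should be a weak nucleophile and that the trifluoromethyl group on C2 would weaken it further. It thought the furyl group would do nothing to stabilize negative charge building on the ring. It argued that the cyclic geometry and the disturbed ring would set the barrier, and that the gain in forming the amide would not. From this reasoning it guessed a value for the barrier.

For the saddle point the forecaster expected two partial bonds, with C8-N9 somewhat longer than C8-O6. It reasoned that nitrogen would be the larger partner. It argued that the tight cyclic geometry would force the two partial bonds to be comparable. It concluded that the transition state would be central.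

Now we turn to the calculation. For the energies that come next, energies are given in electronic energy at ωB97M-V/def2-TZVP//B3LYP-D3(BJ)/def2-SVP in the gas phase, unless something else is named, and a barrier is counted from the minimum at the reactant end of the path. Set against the left side, the right side has a reaction energy in electronic energy between the minima at the two ends of the path at ωB97M-V/def2-TZVP//B3LYP-D3(BJ)/def2-SVP in the gas phase that comes to -18.5 kcal/mol.

Then comes the question of the climb between the two minima. With the saddle point and the minima on both sides kept as optimised at B3LYP-D3(BJ)/def2-SVP, the barrier in electronic energy above the minimum at the reactant end of the path in the gas phase comes to 43.6 kcal/mol at B3LYP-D3(BJ)/def2-SVP, 48.3 kcal/mol at M06-2X/6-311+G(d,p), 45.8 kcal/mol at ωB97X-D/def2-SVP, 45.0 kcal/mol at ωB97X-D/def2-TZVP and 45.0 kcal/mol at ωB97M-V/def2-TZVP. The blind forecast of 37.0 kcal/mol for the barrier in electronic energy above the minimum at the reactant end of the path at ωB97M-V/def2-TZVP//B3LYP-D3(BJ)/def2-SVP in the gas phase lies 8.0 kcal/mol under the calculated value.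

Next we look at the geometry, and we take the breaking bond from the reactant end. The optimised minimum has C8-O6 measuring 1.39 Å at the reactant end of the path. The path then brings us to C8-O6 measuring 1.80 Å at the transition state. The forecast of 1.88 Å for C8-O6 is 0.08 Å longer than the calculated value and counts as a hit.

Now the nitrogen side, read from the other end of the path. The optimised amide has C8-N9 measuring 1.43 Å at the product end of the path. Going back up the path, we come to C8-N9 measuring 1.92 Å at the transition state. The forecast of 1.95 Å for C8-N9 is 0.03 Å longer than the calculated value and counts as a hit.

Lengths alone leave the bonding open, so we turn to the electrons, and here by bond order is meant the Wiberg bond order in the IAO basis, by charge the IAO charge, at B3LYP-D3(BJ)/def2-SVP. The two bonds on C8 show a bond order of 0.46 for C8-N9 at the transition state and a bond order of 0.50 for C8-O6. The bonds around C2 show a bond order of 1.32 for O6-C2 and a bond order of 1.58 for C2-N9.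

What do the heteroatoms carry on the way to the saddle point? On the oxygen, the calculation starts with O6 with a charge of -0.30 e at the reactant end of the path and arrives at O6 with a charge of -0.39 e at the transition state. On the nitrogen, we have N9 with a charge of -0.30 e at the reactant end of the path and then N9 with a charge of -0.23 e at the transition state.

How does the saddle point look as a whole? C8-N9 has covered 45% of the way to its product bond order, and C8-O6 has covered 48% of the way to its product bond order. The two forming and breaking bonds have made 47% of their change in bond order on average. C8-O6 and C8-N9 are about equally far along at the transition state. The structure has a synchronicity of 0.97 at the transition state. Along the path the bonds change in one stage. The blind forecast that the transition state would be central holds: the transition state is central.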